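Look at the reaction as drawn, and begin with the groups that sit on the atoms about to react: `CC(=O)[CH:2]=[N+:9]=[N-:4].C[C:5](C)=[CH2:8]>>CC(=O)[C@H:2]1[N:9]=[N:4][CH2:8][C:5]1(C)C`. As drawn, from left to right, this step is a 1,3-dipolar cycloaddition of a diazo compound to an alkene. What do you see on the left? The diazo compound has a chain of three atoms, C2, N9 and N4, with a formal plus charge on N9 and a formal minus charge on N4, and an acetyl group sits on its carbon end, C2. Its partner is isobutene: two methyl groups sit on C5, and C8 is a methylene end. And on the right? One molecule stands there, with a five-membered ring made up of C2, N9, N4, C8 and C5. Which bonds are new? C2-C5 forms, which joins the carbon bearing the acetyl group to the carbon bearing the two methyl groups. N4-C8 forms too, which joins the terminal nitrogen to the methylene end. What has gone from the left-hand drawing? C2-N9 drops to a single bond, C5-C8 drops to a single bond, and the formal charges on N9 and N4 are lost. What is new at C2? The product is drawn with a defined configuration at that carbon. A single level serves throughout, B3LYP-D3(BJ)/def2-SVP in the gas phase, for geometries and harmonic frequencies too; in this class two molecules become one; both reaction energies are taken between the separate, relaxed molecules of the two sides, the reactant side's energy being taken off the product side's. The electronic reaction energy of this step, -23.8 kcal/mol, becomes -19.2 kcal/mol with zero-point energy: the correction amounts to +4.6 kcal/mol. Every vibration keeps some energy even at absolute zero, its zero-point energy; where two molecules join, part of their translation and rotation turns into new vibrations, which add to the product side's zero-point energy. Over all 22,029 computed steps in which two molecules become one, whatever their class, none larger than 28 non-hydrogen atoms, the median of the corrections is +4.5 kcal/mol and four in five fall between +3.4 kcal/mol and +5.6 kcal/mol; a step of an unknown class can go by this: add 4.5 kcal/mol to its electronic reaction energy, give or take 1.1 kcal/mol. That count is mostly of cycloadditions, though, and a whole class of any kind can lie outside its margin. In this class by itself 719 steps are counted: a median correction of +4.9 kcal/mol, with four in five from +4.1 kcal/mol to +5.6 kcal/mol; this step's own correction lies inside that range. For a further step of the class: add 4.9 kcal/mol to its electronic reaction energy to obtain the one with zero-point energy; margin 0.8 kcal/mol (how far that range reaches from its median); such a margin covers the correction alone and says nothing of how accurate either reaction energy is. On this step the coarser rule gives -19.3 kcal/mol against -19.2 kcal/mol computed: 0.1 kcal/mol apart, inside the coarser rule's margin of 1.1 kcal/mol. By the class's median, -23.8 kcal/mol plus 4.9 kcal/mol, the estimate for this step is -18.9 kcal/mol: a gap of 0.3 kcal/mol to the computed -19.2 kcal/mol, inside the class's margin of 0.8 kcal/mol; here the coarser rule comes nearer.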